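Two bonds have to be dealt with in `CC(C)[C:8](=[O:6])/[CH:2]=[CH:7]\[O:1][Si:5](C)(C)C>>CC(C)/[C:8]([O:6][Si:5](C)(C)C)=[CH:2]/[CH:7]=[O:1]`: O6-Si5 has to be made and O1-Si5 has to be broken. As drawn, from left to right, this step is a 1,5-shift of a silyl group between the two oxygens of a silyl enol ether of a 1,3-dicarbonyl compound.

Read the left side from the isopropyl group. That group sits on C8, the carbonyl carbon of a ketone, and O6 is its carbonyl oxygen. C8 is also joined to C2, and C2 is joined by a double bond to C7. C2 and C7 each bear one hydrogen. C7 also carries O1, and O1 is joined to Si5, which bears three methyl groups. Across the C2-C7 double bond, C8 and O1 stand on the same side as drawn. The chain from one oxygen to the other runs O6, C8, C2, C7, O1, and O6 bears no silicon on the left side.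

In the step, O1-Si5 breaks and O6-Si5 forms, and Si5 keeps its three methyl groups. The four bonds along the chain change their order as well: O6-C8 drops to a single bond, C8-C2 rises to a double bond, C2-C7 drops to a single bond, and C7-O1 rises to a double bond. The isopropyl group stays on C8, and the hydrogens stay on C2 and C7.

New on the right side is an aldehyde at C7, with O1 as its carbonyl oxygen, and a silyl enol ether at C8, with O6 now bearing the silicon. Across the new C8-C2 double bond, O6 and C7 stand on the same side as drawn.

The geometries come from B3LYP-D3(BJ)/def2-SVP; the barriers, electronic energies in the gas phase, count from the reactant at its lowest located minimum. +1.1 kcal/mol: by so much this step's barrier moves from B3LYP-D3(BJ)/def2-SVP, 10.7 kcal/mol, to B3LYP-D3(BJ)/def2-TZVP, 11.8 kcal/mol. Eight of ten of the 49 steps of its class computed alike show a move between +0.2 kcal/mol and +1.5 kcal/mol, with a median of +0.8 kcal/mol: this step lies inside that span. A next step of this class computed alike: its barrier at B3LYP-D3(BJ)/def2-SVP plus the class's median, give or take 0.7 kcal/mol, is what to expect at B3LYP-D3(BJ)/def2-TZVP: it held in eight of ten or more of these steps. On this step itself 10.7 kcal/mol with the median added gives 11.5 kcal/mol, 0.3 kcal/mol from the 11.8 kcal/mol at B3LYP-D3(BJ)/def2-TZVP: within that allowance.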